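In `C[C@@H:7]1[C@@H:5](O)[C@:1]1(C)[C:9](=O)O>>C[C@@H:7]([C:9](=O)O)/[C:1](C)=[CH:5]/O`, one bond has to be made, C7-C9, and two have to be broken, C1-C9 and C5-C7. In the same step C1-C5, drawn as a single bond in the reactant, rises to a double bond. By its class are meant the steps of two public data sets, computed anew, that share its pattern of bonds formed, broken and changed in order between the same elements.

What is the starting molecule? It is a neutral cyclopropane whose three-membered carbon ring is made up of C1, C5 and C7. C1 carries no hydrogen: it bears a methyl group and a carboxylic acid group, whose carbon is C9. C5 bears a hydroxyl group and one hydrogen. C7 bears a methyl group and one hydrogen.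

What happens to the carboxylic acid group? It stays whole. C9 keeps both of its oxygen atoms and exchanges one carbon partner for another: C1-C9 breaks and C7-C9 forms, which carries the group from C1 to C7.

What happens to the ring? C5-C7 breaks, and the ring is gone. C1 and C7 remain joined through a single bond, and no hydrogen changes its atom, which makes reactant and product isomers.

What is new in the product? It is an open-chain enol. C7 now bears the carboxylic acid group beside its methyl group and its hydrogen, and C1, still holding its methyl group, is joined by a double bond to C5, which keeps its hydroxyl group and its hydrogen.

What do the reacting atoms form at the saddle point? There, C1, C5, C7 and C9 make up a ring of four atoms.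

Barriers from the minimum at the reactant end of the path, in electronic energy, in the gas phase, on geometries optimised at B3LYP-D3(BJ)/def2-SVP. At M06-2X/def2-TZVP this step's barrier is 76.2 kcal/mol, at ωB97M-V/def2-TZVP 76.3 kcal/mol: a move by +0.1 kcal/mol. Its class, 413 steps computed alike, has a median of +0.6 kcal/mol for that change, with eight of ten from -0.9 kcal/mol to +1.7 kcal/mol: this step lies inside that span. In eight of ten or more of these steps the class's median, added to the barrier at M06-2X/def2-TZVP, gave the barrier at ωB97M-V/def2-TZVP to within 1.5 kcal/mol: on a next step of the class computed alike allow for that much. This step's own sum, 76.8 kcal/mol, misses its barrier at ωB97M-V/def2-TZVP by 0.5 kcal/mol: within the allowance; without the median added the miss is 0.1 kcal/mol; this step is itself among the 413 steps counted.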